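`Cc1cccc([C:7]#[N+:4][S-:9])c1.OC[C:5]#[CH:1]>>Cc1cccc(-[c:7]2[n:4][s:9][c:5](CO)[cH:1]2)c1`

`Cc1cccc([C:7]#[N+:4][S-:9])c1.Cl[C:5]#[CH:1]>>Cc1cccc(-[c:7]2[n:4][s:9][c:5](Cl)[cH:1]2)c1`

The two reactions shown share their class: either one, taken from left to right as drawn, is a 1,3-dipolar cycloaddition of a nitrile sulfide to an alkyne.

Single change between the two structures: the hydroxymethyl member has a hydroxymethyl group on C5, and the chloro member has a chlorine atom there. Left-hand side of each member: two separate molecules. One is the nitrile sulfide, the chain C7, N4, S9, with a meta-methylphenyl group on C7, a triple bond between C7 and N4, a formal positive charge on N4 and a formal negative charge on S9. The other is a terminal alkyne, with a triple bond between C1 and C5 and a hydrogen on C1. Right-hand side: one neutral molecule with a five-membered ring of C7, N4, S9, C5 and C1. New on this side: C7-C1 forms and S9-C5 forms, which closes the ring. Gone: both triple bonds and both formal charges. The pairs C7-N4 and C1-C5 stay bonded, now as ring bonds. The changed group sits directly on C5, an atom whose bonds change: on the alkyne carbon on the left-hand side, on the ring carbon bonded to S9 and C1 on the right-hand side. In the hydroxymethyl member the methylene carbon is the atom bonded to C5, and the oxygen sits on that carbon. In the chloro member the chlorine itself is bonded to C5.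

The structures of reactants and products were optimised once, in the gas phase, and both media use them; a reaction energy is, for both members, the difference between the separate, relaxed molecules of the two sides, left-hand side subtracted from right-hand side; reaction energies are ranked with their signs, the more negative being the lower, and not ranked at 1.0 kcal/mol or less apart; the reaction energies compared are electronic ones, from the single level B3LYP-D3(BJ)/def2-SVP.

In the gas phase the reaction energy of the hydroxymethyl member is -81.4 kcal/mol and that of the chloro member -83.7 kcal/mol; the difference comes to 2.3 kcal/mol, and the lower value belongs to the chloro member.

The hydroxymethyl member's reaction energy in a conductor-like polarizable continuum model of acetonitrile amounts to -78.2 kcal/mol, the chloro member's to -80.3 kcal/mol; the difference comes to 2.1 kcal/mol, and the lower value belongs to the chloro member.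

The difference, the chloro member's reaction energy less the hydroxymethyl member's, is itself a reaction energy: that of a formal exchange, the chloro member's reaction run forwards and the hydroxymethyl member's run backwards.

The hydroxymethyl member's reaction energy shifts by +3.2 kcal/mol between the gas phase and the conductor-like model of acetonitrile; the chloro member's shifts by +3.4 kcal/mol; the difference was -2.3 kcal/mol and becomes -2.1 kcal/mol: a change of 0.2 kcal/mol.

The count for this class covers 363 pairs built from 281 reactions: a reaction energy shifts by 3.5 kcal/mol in the median, a difference by 0.4 kcal/mol (sizes only); eight in ten differences change by 1.0 kcal/mol at most; 186 pairs can be ranked in the gas phase, and in the conductor-like model of acetonitrile the ranking is unchanged in 168, reversed in 6 and lost, as too close, in 12; that count includes this pair.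

For a pair of the class that was not counted, the difference in the gas phase serves as the estimate in the conductor-like model of acetonitrile, to within 1.0 kcal/mol eight times out of ten; of the 186 ranked pairs the ranking survives in 168; single reaction energies are shifted at least twice as much, 3.5 kcal/mol against 0.4 kcal/mol in the median; agreement between the two settings is counted; the accuracy of the continuum model is a separate matter.

Carried over unchanged, this pair's difference would be off by 0.2 kcal/mol, within the 1.0 kcal/mol allowed; the ranking is the same both times: the chloro member lies lower in the gas phase and in the conductor-like model of acetonitrile.

How often such an estimate holds was counted on some computed cases of the class; for further cases it may hold less often.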